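The forecaster in this case worked from drawn structures and from nothing computed: it had no length, no energy and no bond order from the calculation. What it could see was the reaction as drawn, `NC(N)C[CH2:2][CH:6]=[O:8]>>[O+:8]#[C-:6].NC(N)C[CH3:2]`. C6 is the aldehyde carbon and carries H6 and O8. C2 is the methylene carbon next to it, and the chain beyond C2 runs through one further methylene to a carbon bearing two amino groups. On the right of the arrow stand carbon monoxide, which holds C6 and O8, and a saturated chain in which the former H6 now sits on C2. Reading across, C2-H6 forms, while C6-H6 and C2-C6 break. C6-O8 is drawn double on the left and triple on the right.

The forecaster pictured H6 migrating from C6 to C2 through a three-atom ring of C2, H6 and C6. It reasoned that the hydrogen must bridge two carbons at once. It also reasoned that C6 must be partway to becoming the carbon of carbon monoxide. The forecaster thought the amino groups too remote from C2 to delocalise into the breaking bonds. The barrier should therefore stay close to that of a simple alkyl aldehyde losing carbon monoxide. At the saddle point the forecaster expected H6 to be appreciably displaced toward C2 yet still closer to C6. The forecaster reasoned that C6 would keep its bond to H6 until C2-C6 had stretched. The forecaster assumed that bond making and bond breaking would be about equally advanced at the saddle point, and it concluded that the transition state should sit centrally along the path.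

The height of the climb is the place to begin. Unless something else is named, an energy here is an electronic energy at ωB97M-V/def2-TZVP on geometries from B3LYP-D3(BJ)/def2-SVP in the gas phase, and a barrier is counted from the minimum at the reactant end of the path. For this step the calculation gives an 88.1 kcal/mol barrier in electronic energy above the minimum at the reactant end of the path at ωB97M-V/def2-TZVP//B3LYP-D3(BJ)/def2-SVP in the gas phase. The blind forecast of 82.0 kcal/mol for the barrier in electronic energy above the minimum at the reactant end of the path at ωB97M-V/def2-TZVP//B3LYP-D3(BJ)/def2-SVP in the gas phase was 6.1 kcal/mol too low. The overall step comes out with a reaction energy of -0.9 kcal/mol in electronic energy between the minima at the two ends of the path at ωB97M-V/def2-TZVP//B3LYP-D3(BJ)/def2-SVP in the gas phase.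

The geometry of the saddle point comes next. This structure carries a single imaginary frequency of 1678i cm-1. Of the stretching of the three forming and breaking bonds in the imaginary mode, C2-H6 makes up 94%. The optimised structure has C2-H6 measuring 1.74 Å at the transition state, against C2-H6 measuring 1.10 Å at the product end of the path. The blind forecast of 1.40 Å for C2-H6 at the transition state was 0.34 Å too short. On the other side of the migrating hydrogen, the aldehyde starts with C6-H6 measuring 1.12 Å at the reactant end of the path, and the saddle point has C6-H6 measuring 1.10 Å at the transition state. The forecast of 1.22 Å for C6-H6 was 0.12 Å too long. The third side of the ring runs from C2-C6 measuring 1.51 Å at the reactant end of the path to C2-C6 measuring 2.12 Å at the transition state.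

Lengths describe the atoms' positions, and the electrons call for two further measures. By bond order is meant the Wiberg bond order in the IAO basis, by charge the IAO charge, at B3LYP-D3(BJ)/def2-SVP. H6 goes from 0.08 e on H6 at the reactant end of the path to 0.28 e on H6 at the transition state. C2 goes from -0.28 e on C2 at the reactant end of the path to -0.42 e on C2 at the transition state. C6 goes from 0.27 e on C6 at the reactant end of the path to 0.16 e on C6 at the transition state.

The bond orders at the saddle point complete the description, with C2-H6 with a bond order of 0.08, C6-H6 with a bond order of 0.82 and C2-C6 with a bond order of 0.65. The bond to oxygen appears as C6-O8 with a bond order of 2.13. Expressed as progress, C2-H6 has covered 8% of the way to its product bond order, and C6-H6 has covered 9% of the way to its product bond order. For the carbon-carbon bond, C2-C6 has covered 35% of the way to its product bond order. Across the whole set, the three forming and breaking bonds have made 17% of their change in bond order on average, and the calculation reports a synchronicity of 0.49 at the transition state. As to the look of the transition state, the blind forecast that the transition state would be central does not hold: this is an early transition state.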